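A: Which groups sit next to the metal?

B: Here is the step. `[Au+:5]<-1(<-[C:1]2N(CCN2c2c(cc(cc2C)C)C)c2c(cc(C)cc2C)C)<-[C:4](#[C:2]1c1cncc(c1[NH2:3])-c1ccnc2n(-c3ccc(F)cc3)ncc12)C>>[Au:5](<-[C:1]1N(CCN1c1c(cc(cc1C)C)C)c1c(cc(C)cc1C)C)[C:2]1c2cncc(c2[NH2+:3][C:4]=1C)-c1ccnc2c1cnn2-c1ccc(F)cc1`. The alkyne C2-C4 sits side-on on Au5, with a methyl group on C4 and a pyridine ring on C2. At the start Au5 bears a dimesityl imidazolidinylidene carbene.

A: Where is N3 in all this?

B: N3 is an amino nitrogen on the pyridine carbon next to the one that holds C2. The other neighbour of that amino carbon carries a fused pyrazolopyridine with a fluorophenyl group on a ring nitrogen. What happens here is the closure of a five-membered ring by a neighbouring heteroatom on a gold-bound alkyne. As drawn, C4-N3 forms, and Au5-C4 breaks. In the end drawing, N3 carries two hydrogens and Au5 stays on C2. The system is a cation with one charge, taken without a counterion.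

A: And the method?

B: Energies and coordinates stem from OrbMol v2, a neural network potential.

A: How did the forecast reason?

B: The forecaster had the structures, the type of step, the method and a remark on the start, but no number. The forecaster took the saturated carbene for a strong donor that left gold a somewhat weaker activator of the alkyne, with the mesityl flanks too far off to interfere. The forecaster judged N3 a weak nucleophile, its electrons spread into an electron-poor pyridine ring, and reasoned that it had to turn out of that overlap to reach C4. The ring closure also seemed awkward, with N3 coming in at an acute angle and the linear alkyne forced to bend. The methyl group on C4 was taken to steady positive charge there, while the aryl ring on C2 let gold slip onto C2. With no base present, the forecaster reasoned that the product kept a charged nitrogen, which suggested a step near thermoneutral and a moderately late saddle point. At that saddle point, gold was pictured as well on its way to C2, with the new bond tightened by the ring constraint.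

A: How did the forming bond come out?

B: C4-N3 is 2.22 Å at the top of the barrier and 1.52 Å in the final form. On C4-N3 at the saddle the forecaster gave 1.98 Å, which is 0.24 Å too short.

A: And the breaking one?

B: Au5-C4 moves from 2.27 Å in the starting form to 2.65 Å at the top of the barrier and to 3.08 Å in the final form. The guess for Au5-C4 in the transition structure, 2.70 Å, lay 0.05 Å too long.

A: What does the alkyne do meanwhile?

B: C2-C4 passes from 1.22 Å through 1.26 Å at the top of the barrier to 1.33 Å. The angle Au5-C2-C4 is 74° in the starting form, 101° at the top of the barrier and 131° in the final form.

A: And the gold centre?

B: Au5-C2 runs from 2.27 Å through 2.09 Å at the top of the barrier to 2.04 Å. The angle C1-Au5-C2 passes from 167° at the top of the barrier to 174° in the final form.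

A: Now the energies.

B: OrbMol v2 was fitted to ωB97M-V/def2-TZVPD; a small network trained at that level on similar steps corrected the electronic energies. Zero-point energy is left out of the electronic energies. The measure is gas-phase electronic energy, from the first minimum, unless noted. The closure faces a 25.2 kcal/mol barrier in electronic energy. The path was followed from one starting conformer. The guess for the barrier in electronic energy, 16.0 kcal/mol, ended up 9.2 kcal/mol too low. The end minus the start comes to 0.2 kcal/mol in electronic energy, and the two count as level.

A: And as free energy?

B: That climb costs 25.8 kcal/mol as the free energy of activation at 298 K and one atmosphere (low modes treated after Grimme). The free energy of the step at 298 K comes to 3.5 kcal/mol. Thermal terms were taken from the potential without the correction.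

A: And the rest of the cycle?

B: Just this one step of the cycle was computed.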